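Look at the reactant `C[c:6]1o[nH:7][c:1](=O)[n:9]1` and read off what surrounds the reacting atoms. It is a ring of five atoms. C6 carries the methyl group and sits between the ring oxygen and N9. N7 carries a hydrogen and sits between the ring oxygen and C1. C1 bears the carbonyl oxygen and is joined to N9 on its other side. Now look at the product `C[C@@:6]1([N:9]=[C:1]=O)O[NH:7]1`. What has to happen? N7-C1 breaks and N7-C6 forms. C6, the ring oxygen and N7 then make up a ring of three atoms, and C1 hangs outside it, doubly bonded both to N9 and to its oxygen. At the saddle point the reacting atoms C1, N7, C6 and N9 form a ring of four atoms.

What would you say from the drawings alone? The forecaster reasoned that the product gives up the delocalised bonding of the starting ring and takes on a three-membered ring with an oxygen-nitrogen bond inside it. It reasoned that neither the methyl group nor the carbonyl oxygen would help, so the barrier was expected to be high. The forecaster judged that the transition state should lie late, near the product. The forecaster argued that C6 could accept N7 only once N7 had come away from C1, so N7-C1 should change before N7-C6. The forecaster pictured a path that would run in two stages through one transition state.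

Now follow the path itself. Two conventions come before any number. For the energies, energies are given in electronic energy at B3LYP-D3(BJ)/def2-SVP in the gas phase, unless something else is named, and a barrier is counted from the minimum at the reactant end of the path. For the bonding, by bond order is meant the Wiberg bond order in the IAO basis, by charge the IAO charge.

Where does the top of the climb lie? In the calculation the transition state comes at 44% of the stretch of the path in which the bonds change. On the position of the saddle point, the blind forecast that the transition state would be late does not hold: judged by how far the bond changes have come, the transition state is central.

Keep your eye on N7 and its two contacts to carbon, just past the top: at 49% of the stretch of the path in which the bonds change the electronic energy at B3LYP-D3(BJ)/def2-SVP in the gas phase is 73.2 kcal/mol above the minimum at the reactant end of the path, with N7-C6 at 1.67 Å (bond order 0.59), N7-C1 at 1.74 Å (0.56). Which of the two bonds goes when? The blind forecast that N7-C1 would change before N7-C6 along the path stays open: the calculation does not settle it.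

Move on to the product end of the stretch and look again at the same two distances around N7. There, at 98% of the stretch of the path in which the bonds change the electronic energy at B3LYP-D3(BJ)/def2-SVP in the gas phase is 44.9 kcal/mol above the minimum at the reactant end of the path, with N7-C6 at 1.45 Å (bond order 0.94), N7-C1 at 2.14 Å (0.11). Regarding the way the bond changes are spread over the path, the blind forecast that the path would run in two stages does not hold: along the path the bonds change in one stage.

How high is the climb? The path's own top corresponds to a 73.8 kcal/mol barrier in electronic energy above the minimum at the reactant end of the path at B3LYP-D3(BJ)/def2-SVP in the gas phase. A single-point energy on the same geometries yields a 72.2 kcal/mol barrier in electronic energy above the minimum at the reactant end of the path at ωB97M-V/def2-TZVP//B3LYP-D3(BJ)/def2-SVP in the gas phase. For the height, then, the blind forecast of 50.0 kcal/mol for the barrier in electronic energy above the minimum at the reactant end of the path at B3LYP-D3(BJ)/def2-SVP in the gas phase was 23.8 kcal/mol too low.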